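`C[C:7](=[CH2:2])[CH2:1][S@:3](C)=[N:4]C(=O)c1cccnc1`

Sulfur S3 in `C[C:7](=[CH2:2])[CH2:1][S@:3](C)=[N:4]C(=O)c1cccnc1` carries three groups: a methyl group, the methylene carbon C1, and N4, to which it is drawn with a double bond. N4 in turn bears a carbonyl group whose carbon is joined to a pyridine ring, and one ring carbon separates the point of attachment from the ring nitrogen. C1 is bonded to C7, which also bears a methyl group and is drawn double to the terminal methylene carbon C2. The product is `C[C:7]([CH2:2][N:4](C(=O)c1cccnc1)[S:3]C)=[CH2:1]`. The step drawn here, read from left to right, is a [2,3] rearrangement of an allyl sulfilimine to an N-allyl sulfenamide.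

Read along the reactant, C2, C7, C1, S3 and N4 form an open chain of five atoms, and the new bond joins its two ends. That new bond is C2-N4, and on the product side N4 has three partners: C2, the carbonyl carbon and S3. C1-S3 breaks, which leaves S3 with two partners, the methyl group and N4. The sulfur-nitrogen bond is drawn double on the reactant side and single on the product side. C7-C1 rises to a double bond, and C2-C7 drops to a single bond. C1 is the terminal methylene carbon of the product, and C2 is a methylene carbon between C7 and N4. S3 is drawn with a defined configuration in the reactant, and the product is drawn with no stereocentre.

All energies are electronic energies in the gas phase; one set of geometries, optimised at B3LYP-D3(BJ)/def2-SVP, serves both levels; each reaction energy is taken between the reactant and the product, each at its lowest located minimum. The reaction energy of this step is -22.0 kcal/mol at B3LYP-D3(BJ)/def2-SVP, -15.5 kcal/mol at ωB97M-V/def2-TZVP; that is a shift of +6.5 kcal/mol. In this class, with 70 steps counted, shifts run from +5.8 kcal/mol to +8.2 kcal/mol in eight cases of ten, with a median of +6.8 kcal/mol; this step is among those counted and lies inside that span. Given a further step of the class, add 6.8 kcal/mol to the value at B3LYP-D3(BJ)/def2-SVP, and the result estimates that step's reaction energy at ωB97M-V/def2-TZVP, allowing 1.4 kcal/mol (how far that span reaches from its median); the margin tells how well the one level can stand in for the other in this class, not how accurate either is. This step by the rule: -22.0 kcal/mol plus 6.8 kcal/mol comes to -15.2 kcal/mol; the calculation at ωB97M-V/def2-TZVP has -15.5 kcal/mol, a gap of 0.3 kcal/mol, inside the margin; if the 6.8 kcal/mol is left out, the gap comes to 6.5 kcal/mol.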